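`CC(=O)/[CH:6]=[CH:5]/[CH2:3][N:8]=[N+:9]=[N-:2]>>CC(=O)[C@@H:6]([CH:5]=[CH2:3])[N:2]=[N+:9]=[N-:8]`

`CC(C)(C)/[CH:6]=[CH:5]/[CH2:3][N:8]=[N+:9]=[N-:2]>>CC(C)(C)[C@@H:6]([CH:5]=[CH2:3])[N:2]=[N+:9]=[N-:8]`

As drawn, from left to right, either reaction is a [3,3]-sigmatropic shift of an allylic azide (Winstein rearrangement).

What stays the same in the acetyl member and the tert-butyl member: a three-carbon allyl unit of C3, C5 and C6, with a drawn double bond C5-C6 and a methylene C3 that carries the azide. The azide is a chain of three nitrogens: N8 on C3, N9 in the middle, N2 at the free end. Both reactions use the same labelled atoms, so one account of the bonds covers the two. N2-C6 forms and N8-C3 breaks. C5-C6 drops to a single bond and C3-C5 rises to a double bond.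

The one change is the group on C6. In the acetyl member it is an acetyl group, a carbonyl carbon bonded to C6 and carrying a methyl group. In the tert-butyl member it is a tert-butyl group, a carbon bonded to C6 and carrying three methyl groups. In both, the group stands directly on a reacting atom, the one that gains the bond to N2.

Each product is again an allylic azide, with N2 on C6, N8 at the free end of the nitrogen chain, and C3 as a terminal methylene on C3-C5. C6 now bears a hydrogen, the azide, the vinyl unit and the varied group, and it is drawn as a single stereocentre.

The zero of both barriers is the reactant at its lowest located minimum; at 1.0 kcal/mol or less a gap counts as too close to call; each structure is the one optimised in the gas phase, and the solvent model is laid on it by a single point; electronic energy and the level B3LYP-D3(BJ)/def2-SVP hold for every barrier here.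

The acetyl member's barrier stands at 26.0 kcal/mol and the tert-butyl member's at 23.5 kcal/mol in the gas phase; the gap is 2.5 kcal/mol, and the lower barrier is the tert-butyl member's.

In a conductor-like polarizable continuum model of toluene, the acetyl member has a barrier of 26.0 kcal/mol and the tert-butyl member one of 22.8 kcal/mol: the two lie 3.2 kcal/mol apart, and the tert-butyl member has the lower barrier.

Between the gas phase and the conductor-like model of toluene the two barriers move by 0.0 kcal/mol (the acetyl member) and -0.7 kcal/mol (the tert-butyl member); taken as the tert-butyl member's barrier less the acetyl member's, the gap is -2.5 kcal/mol in the gas phase and -3.2 kcal/mol in the conductor-like model of toluene, a move of 0.7 kcal/mol.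

With 106 pairs of 82 reactions of this class counted, by size, the median move is 0.8 kcal/mol for a barrier and 0.7 kcal/mol for a gap, and eight gaps of ten move by 1.0 kcal/mol or less; the order that is called in the gas phase, in 92 pairs, stands in the conductor-like model of toluene in 91, is turned round in none and is too close to call in 1; this pair is one of those counted.

With a further pair of the class in view, the estimate of the gap in the conductor-like model of toluene is the gap in the gas phase, to within 1.0 kcal/mol in eight cases of ten; a barrier by itself moves by 0.8 kcal/mol in the median, more than a gap (0.7 kcal/mol) but less than twice as far; the 1.0 kcal/mol comes from the spread of the gaps' moves and holds nothing of the error of the continuum model.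

Worked on this pair: a move of 0.7 kcal/mol, within the 1.0 kcal/mol that eight of ten keep; and the order stands: the lower barrier is the tert-butyl member's in the gas phase and in the conductor-like model of toluene.

How often such an estimate holds was counted on some computed cases of the class; for further cases it may hold less often.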